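Which bonds have to be made and broken in `COC(=O)[c:2]1[n:6][n:8][cH:10][n:11][n:3]1.[CH:5]#[CH:4]>>COC(=O)[C@@:2]12[N:6]=[N:8][C@@H:10]([N:11]=[N:3]1)[CH:4]=[CH:5]2`? C2-C5 and C10-C4 have to form, and what gets broken here is bond order alone. The step drawn here, read from left to right, is a Diels-Alder reaction of an azine with an alkyne. What are the two molecules? On the left you have a tetrazine, a six-membered ring of two carbons and four nitrogens, with N3-N11 and N6-N8 as its two nitrogen-nitrogen links; C2 carries the methyl ester group and C10 carries a hydrogen. On the right you have ethyne, where C4 and C5 share a triple bond and each bears one hydrogen. What happens to the ring bonds? C2-N3, C2-N6, N8-C10 and N11-C10 each drop to a single bond, N3-N11 and N6-N8 each rise to a double bond, and C5-C4 drops to a double bond. What is new in the product? You now have a bicyclic cage with C2 and C10 as its bridgeheads: C2 bears the ester group, N3, N6 and C5, while C10 bears its hydrogen, N8, N11 and C4. Geometries from B3LYP-D3(BJ)/def2-SVP; on them electronic energies in the gas phase, barriers from the separated molecules. This step's barrier is 10.5 kcal/mol at B3LYP-D3(BJ)/def2-SVP and 14.4 kcal/mol at ωB97M-V/def2-TZVP: it moves by +3.9 kcal/mol. Eight of ten of the 182 steps of its class computed alike show a move between +3.6 kcal/mol and +5.9 kcal/mol, with a median of +4.5 kcal/mol: this step lies inside that span. For a next step of this class computed alike, add the class's median to its barrier at B3LYP-D3(BJ)/def2-SVP and allow 1.4 kcal/mol either way for the barrier at ωB97M-V/def2-TZVP: it held in eight of ten or more of these steps. Taken as it is, this step's barrier at B3LYP-D3(BJ)/def2-SVP misses the one at ωB97M-V/def2-TZVP by 3.9 kcal/mol; after the median is added the sum, 15.0 kcal/mol, stands 0.6 kcal/mol away, within the allowance. This step is itself among the 182 steps counted.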